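`C[C:7]1(C)[CH:4]=[CH:2][CH:6]=[CH:3][S:9]1>>C[C:7](C)=[CH:4]/[CH:2]=[CH:6]\[CH:3]=[S:9]`

`C[C:7]1(C)[S:9][CH:3]=[CH:6][CH:2]=[C:4]1C1CC1>>C[C:7](C)=[C:4](C1CC1)/[CH:2]=[CH:6]\[CH:3]=[S:9]`

Taken from left to right as drawn, the one reaction is a six-electron ring opening of a 2H-thiopyran, in which the bond from sulfur to the saturated ring carbon breaks, to an open-chain thiocarbonyl compound with a cis middle double bond and so is the other.

The single change between the two structures is the group on C4: the hydrogen member carries a hydrogen atom there, the cyclopropyl member a cyclopropyl group. The left-hand side of each reaction is a six-membered ring of five carbons and one sulfur, with two methyl groups on its saturated carbon. That saturated carbon is C7, joined in the ring to S9 and to C4. The right-hand side of each reaction is an open chain that runs from C7 through C4, C2, C6 and C3 to S9 at its end.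

In both members S9-C7 breaks, and the ring is gone. S9-C3, C7-C4 and C2-C6 each rise to a double bond. C4-C2 and C6-C3 each drop to a single bond.

The cyclopropyl group sits on C4, an atom whose bonds change, and next to C7, one end of the broken bond. On the left-hand side C4 is a ring atom, double-bonded to C2; on the right-hand side C4 is a chain atom, double-bonded to C7.

One definition serves both members: right-hand side less left-hand side, taken between the reactant and the product, each at its lowest located minimum; the four reaction energies are electronic energies, computed at B3LYP-D3(BJ)/def2-SVP; reactants and products keep their gas-phase structures, and the solvent model is applied to these in a single-point calculation; two reaction energies within 1.0 kcal/mol of each other are too close to call; otherwise the more negative one is named as the lower.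

The hydrogen member has a reaction energy of 10.9 kcal/mol in the gas phase, the cyclopropyl member one of 17.1 kcal/mol; the hydrogen member's reaction energy is the lower of the two, by 6.2 kcal/mol.

The reaction energies in a conductor-like polarizable continuum model of toluene are 9.6 kcal/mol (the hydrogen member) and 16.5 kcal/mol (the cyclopropyl member); the hydrogen member's reaction energy is the lower of the two, by 6.9 kcal/mol.

The difference, the cyclopropyl member's reaction energy less the hydrogen member's, is itself a reaction energy: that of a formal exchange, the cyclopropyl member's reaction run forwards and the hydrogen member's run backwards.

The step from the gas phase to the conductor-like model of toluene changes the reaction energy of the hydrogen member by -1.3 kcal/mol and that of the cyclopropyl member by -0.6 kcal/mol; that takes the difference from +6.2 kcal/mol to +6.9 kcal/mol: a change of 0.7 kcal/mol.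

From 205 reactions of this class 222 pairs were formed and counted: the median shift of a reaction energy is 0.7 kcal/mol in size, the median change of a difference 0.3 kcal/mol; eight in ten differences change by 0.6 kcal/mol or less; ranking is possible in the gas phase for 181 pairs: in the conductor-like model of toluene the ranking comes out the same in 177, opposite in none, too close to call in 4; this pair was itself counted.

If the pair is a new one of this class, the difference in the gas phase is kept as the estimate in the conductor-like model of toluene, with 0.6 kcal/mol either way covering eight cases out of ten; of the 181 ranked pairs the ranking survives in 177; one reaction energy alone shifts by 0.7 kcal/mol in the median, at least double the 0.3 kcal/mol of a difference; what is measured is the change of medium, not the error of the continuum model.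

The rule, applied to this pair, misses by 0.7 kcal/mol, outside the 0.6 kcal/mol allowed; the ranking is the same both times: the hydrogen member lies lower in the gas phase and in the conductor-like model of toluene.

How often such an estimate holds was counted on some computed cases of the class; for further cases it may hold less often.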